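`[CH:1]#[N+:2][NH-:5].CS(=O)(=O)/[CH:7]=[CH:4]/C>>CS(=O)(=O)[C@@H:7]1[NH:5][N:2]=[CH:1][C@H:4]1C`

`[CH:1]#[N+:2][NH-:5].C/[CH:4]=[CH:7]/C>>C[C@@H:4]1[CH:1]=[N:2][NH:5][C@H:7]1C`

The two reactions drawn here belong to one class: read from left to right, each is a 1,3-dipolar cycloaddition of a nitrile imine to an alkene.

The single change between the two structures stands on C7: the methylsulfonyl member carries a methylsulfonyl group there, joined through its sulfur, and the methyl member carries a methyl group. That group sits directly on a reacting atom, one that takes up a new bond. Everything else is common to both members. The nitrile imine is the same molecule in each, a three-atom chain in which C1 bears one hydrogen and a triple bond to N2, N2 carries a formal positive charge, and N5 bears one hydrogen and a formal negative charge. Each alkene has its double bond between C4 and C7, with a methyl group on C4 and the two substituents drawn trans across that bond. Two bonds form: C1-C4 and N5-C7. No bond is drawn as breaking: C4-C7 drops to a single bond, and C1-N2 stands as a double bond in the product. Each product is a five-membered ring of C1, N2, N5, C7 and C4, with a hydrogen on N5 and stereocentres at C4 and C7.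

The two barriers have one kind of zero: the separated molecules; all barriers here are electronic energies in the gas phase; no lower barrier is named where the two lie within 1.0 kcal/mol; one set of geometries, from B3LYP-D3(BJ)/def2-SVP, serves both levels. The methylsulfonyl member's barrier stands at 4.5 kcal/mol and the methyl member's at 11.2 kcal/mol at M06-2X/def2-TZVP; between the two lies a gap of 6.7 kcal/mol, the methylsulfonyl member being the lower. At ωB97M-V/def2-TZVP the calculation gives 3.8 kcal/mol for the methylsulfonyl member and 9.9 kcal/mol for the methyl member; the methylsulfonyl member's is the lower by 6.1 kcal/mol. The barriers move by -0.7 kcal/mol for the methylsulfonyl member and by -1.3 kcal/mol for the methyl member between M06-2X/def2-TZVP and ωB97M-V/def2-TZVP; taken as the methyl member's barrier less the methylsulfonyl member's, the gap is +6.7 kcal/mol at M06-2X/def2-TZVP and +6.1 kcal/mol at ωB97M-V/def2-TZVP, a move of 0.6 kcal/mol. With 115 pairs of 134 reactions of this class counted, the same change of level moves a barrier by 1.4 kcal/mol in the median and a pair's gap by 0.2 kcal/mol, sizes without sign; eight of ten gaps move by 0.4 kcal/mol or less; the order that is called at M06-2X/def2-TZVP, in 83 pairs, stands at ωB97M-V/def2-TZVP in 81, is turned round in none and is too close to call in 2; the count holds this pair too. Turning to a further pair of the class, carry the gap over from M06-2X/def2-TZVP to ωB97M-V/def2-TZVP unchanged and allow 0.4 kcal/mol, which covers eight cases of ten; the barriers themselves move at least twice as far: 1.4 kcal/mol in the median against 0.2 kcal/mol; what is counted is how the change of level carries through a pair, not the error of either level. This pair's own move of the gap, 0.6 kcal/mol, lies beyond the 0.4 kcal/mol of eight in ten; and the order stands: the lower barrier is the methylsulfonyl member's at M06-2X/def2-TZVP and at ωB97M-V/def2-TZVP.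

How often such an estimate holds was counted on some computed cases of the class; for further cases it may hold less often.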